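Which bonds have to be made and broken to take `CC(C)(C)[N+:4](=[CH2:8])[O-:9].Br[C:3]#[CH:1]>>CC(C)(C)[N:4]1[CH2:8][CH:1]=[C:3](Br)[O:9]1` from left to right, and what happens to its barrier between two kinds of calculation?

Two bonds have to be made, C8-C1 and O9-C3, and no bond is broken outright: C8-N4 drops to a single bond, and C1-C3 goes from a triple bond to a double bond. The step drawn here, read from left to right, is a 1,3-dipolar cycloaddition of a nitrone to an alkyne.

Take the left side of the arrow, one molecule at a time. The nitrone `[CH2:8]=[N+:4]([O-:9])C(C)(C)C` has a chain of three reacting atoms: C8, N4 and O9. C8 is a methylene end, joined to N4 by a double bond. N4 carries the formal positive charge and a tert-butyl group, and O9 carries the formal negative charge and is bonded to N4 alone. The alkyne `[CH:1]#[C:3]Br` brings two reacting carbons, C1 and C3. C1 bears one hydrogen, and C3 bears the bromine.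

Which end meets which? The labels pair them: the methylene carbon C8 meets C1, the carbon with the hydrogen, and O9 meets C3, the carbon with the bromine. At the saddle point the reacting atoms form a ring of five atoms.

The product `CC(C)(C)[N:4]1[CH2:8][CH:1]=[C:3](Br)[O:9]1` is a neutral five-membered ring, closed by the new bonds C8-C1 and O9-C3. Its double bond lies between C1 and C3, with the bromine on C3 next to O9, and N4 bears the tert-butyl group and no formal charge.

Both barriers are electronic energies in the gas phase, counted from the separated molecules, on geometries from B3LYP-D3(BJ)/def2-SVP. This step's barrier is 14.2 kcal/mol at B3LYP/def2-SVP and 7.3 kcal/mol at B3LYP-D3(BJ)/def2-SVP: it moves by -6.9 kcal/mol. The class's own record, 194 steps computed alike: a median move of -7.7 kcal/mol, eight of ten from -9.1 kcal/mol to -6.1 kcal/mol: this step lies inside that span. The barrier at B3LYP/def2-SVP with the class's median added came within 1.6 kcal/mol of the barrier at B3LYP-D3(BJ)/def2-SVP in eight of ten or more of these steps: allow for as much on a next step of the class. Held against this step: the sum, 6.5 kcal/mol, lies 0.8 kcal/mol from the barrier at B3LYP-D3(BJ)/def2-SVP, 7.3 kcal/mol: inside the allowance.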